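Start with the bonds to be made and broken in `C/[CH:8]=[S+:4]/[O-:1].CC(C)C(=O)[CH:2]=[CH2:6]>>CC(C)C(=O)[C@H:2]1[C@H:8](C)[S:4][O:1][CH2:6]1`. The step drawn here, read from left to right, is a 1,3-dipolar cycloaddition of a sulfine (a thiocarbonyl oxide) to an alkene. What has to be made? C8-C2 forms and O1-C6 forms, and each of these two new bonds joins an atom of one molecule to an atom of the other. What has to give way? Nothing is drawn as breaking outright: C8-S4 drops to a single bond, and C2-C6 drops to a single bond. The link between S4 and O1 is drawn single on both sides of the arrow.

Now, what does each molecule bring to those atoms? The sulfine `C/[CH:8]=[S+:4]/[O-:1]` reacts through a chain of three heavy atoms. C8 carries a methyl group and one hydrogen and is double-bonded to S4; S4 has a formal positive charge, and O1, at the end of the chain, a formal negative charge. Its partner `[CH2:6]=[CH:2]C(=O)C(C)C` is isopropyl vinyl ketone. C6 is the methylene end of the alkene, and C2 carries one hydrogen and the carbonyl carbon, which in turn bears the isopropyl group. The carbonyl group and the isopropyl group stand outside the list of changing bonds. The transition state is exo, with the ketone's carbonyl group s-trans to the C2-C6 double bond, and its reacting atoms form a ring of five atoms.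

And what is new in the product `CC(C)C(=O)[C@@H:2]1[CH2:6][O:1][S:4][C@H:8]1C`? You now have a five-membered ring holding one sulfur, one oxygen and three carbons, with the formal charges gone. C2 bears the ketone side chain and C8 the methyl group, and both are drawn as stereocentres.

Geometries from B3LYP-D3(BJ)/def2-SVP; on them electronic energies in the gas phase, barriers from the separated molecules. 13.9 kcal/mol at B3LYP/def2-SVP, 4.1 kcal/mol at B3LYP-D3(BJ)/def2-SVP: this step's barrier moves by -9.8 kcal/mol between the two. Its class, 423 steps computed alike, has a median of -10.3 kcal/mol for that change, with eight of ten from -12.4 kcal/mol to -8.1 kcal/mol: this step lies inside that span. In eight of ten or more of these steps the class's median, added to the barrier at B3LYP/def2-SVP, gave the barrier at B3LYP-D3(BJ)/def2-SVP to within 2.2 kcal/mol: on a next step of the class computed alike allow for that much. Held against this step: the sum, 3.6 kcal/mol, lies 0.5 kcal/mol from the barrier at B3LYP-D3(BJ)/def2-SVP, 4.1 kcal/mol: inside the allowance. A basis as small as def2-SVP describes oxidised sulfur poorly. B3LYP-D3(BJ)/def2-SVP puts this step's barrier too low: on the same geometries ωB97M-V/def2-TZVP gives 15.7 kcal/mol.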